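What can be read off `C[C:1]#[N+:9][CH2-:2].C[C:3](C)=[N:8]C1CC1>>C[C:1]1=[N:9][CH2:2][N:8](C2CC2)[C:3]1(C)C` before any energy is asked for? On the left stands `[CH2-:2][N+:9]#[C:1]C`. In it, C1 carries a methyl group and is joined to N9 by a triple bond; N9 bears the formal plus charge, and next to it sits C2, a methylene end with the formal minus charge. The other molecule, `C[C:3](C)=[N:8]C1CC1`, has two methyl groups on C3 and a double bond from C3 to N8, and N8 carries a cyclopropyl ring. Four changes can be read from the two sides: C1-C3 forms, C2-N8 forms, C1-N9 drops to a double bond, and C3-N8 drops to a single bond. The ring of `C[C:1]1=[N:9][CH2:2][N:8](C2CC2)[C:3]1(C)C` has five atoms: C1, N9, C2, N8 and C3. In it, C3 still carries both methyl groups and C1 still carries its methyl group.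

The step drawn here, read from left to right, is a 1,3-dipolar cycloaddition of a nitrile ylide to an imine.

A drawing says which bonds change, and it leaves open how high the climb is. What has to be known before any figure can be trusted? First, where the structures come from: the saddle point and the minima on both sides were optimised at B3LYP-D3(BJ)/def2-SVP, and every other level here is a single point on those geometries. Second, which energy is meant. The setting, unless another is named: electronic energy, B3LYP-D3(BJ)/def2-SVP, the gas phase, with a barrier measured from the separated molecules.

Two questions remain open. How high is the saddle point at the level of the geometries, and how far does that number differ at other levels?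

The starting figure is a barrier of 6.1 kcal/mol in electronic energy above the separated molecules at B3LYP-D3(BJ)/def2-SVP in the gas phase. Does a different basis set leave that figure alone? One functional comes first, with one basis set after another. The calculation returns a barrier of 4.6 kcal/mol in electronic energy above the separated molecules at B3LYP-D3(BJ)/6-31G(d)//B3LYP-D3(BJ)/def2-SVP in the gas phase. Next in this series stands a barrier of 8.2 kcal/mol in electronic energy above the separated molecules at B3LYP-D3(BJ)/def2-TZVP//B3LYP-D3(BJ)/def2-SVP in the gas phase. What of a different functional? Two remain to be asked. One of them yields a barrier of 5.3 kcal/mol in electronic energy above the separated molecules at PBE0-D3(BJ)/def2-SVP//B3LYP-D3(BJ)/def2-SVP in the gas phase. The other brings a barrier of 7.9 kcal/mol in electronic energy above the separated molecules at ωB97X-D/def2-SVP//B3LYP-D3(BJ)/def2-SVP in the gas phase.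

The barrier is one question, and the energy between the two sides of the drawing is another. The same five levels can be asked in the same order. The level of the geometries yields a reaction energy of -60.3 kcal/mol in electronic energy between the separate, relaxed molecules of the two sides at B3LYP-D3(BJ)/def2-SVP in the gas phase. Beside it stands a reaction energy of -62.0 kcal/mol in electronic energy between the separate, relaxed molecules of the two sides at B3LYP-D3(BJ)/6-31G(d)//B3LYP-D3(BJ)/def2-SVP in the gas phase. Then comes a reaction energy of -54.5 kcal/mol in electronic energy between the separate, relaxed molecules of the two sides at B3LYP-D3(BJ)/def2-TZVP//B3LYP-D3(BJ)/def2-SVP in the gas phase. The next functional brings a reaction energy of -69.9 kcal/mol in electronic energy between the separate, relaxed molecules of the two sides at PBE0-D3(BJ)/def2-SVP//B3LYP-D3(BJ)/def2-SVP in the gas phase. The remaining one gives a reaction energy of -70.4 kcal/mol in electronic energy between the separate, relaxed molecules of the two sides at ωB97X-D/def2-SVP//B3LYP-D3(BJ)/def2-SVP in the gas phase.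

Back to the barrier, then: what separates each level from the level of the geometries, and in which direction? Taking the basis sets again, in electronic energy in the gas phase, the change from B3LYP-D3(BJ)/def2-SVP to B3LYP-D3(BJ)/6-31G(d)//B3LYP-D3(BJ)/def2-SVP lowers the barrier, counted from the separated molecules, by 1.5 kcal/mol. Within the same series, in electronic energy in the gas phase, the change from B3LYP-D3(BJ)/def2-SVP to B3LYP-D3(BJ)/def2-TZVP//B3LYP-D3(BJ)/def2-SVP raises the barrier, counted from the separated molecules, by 2.1 kcal/mol. Turning to the other functionals, in electronic energy in the gas phase, the change from B3LYP-D3(BJ)/def2-SVP to PBE0-D3(BJ)/def2-SVP//B3LYP-D3(BJ)/def2-SVP moves the barrier, counted from the separated molecules, by 0.8 kcal/mol: the two values count as about the same. Finally, in electronic energy in the gas phase, the change from B3LYP-D3(BJ)/def2-SVP to ωB97X-D/def2-SVP//B3LYP-D3(BJ)/def2-SVP raises the barrier, counted from the separated molecules, by 1.8 kcal/mol. Outside that comparison, ωB97M-V/def2-TZVP, which benchmarks usually find more accurate, gives this step a reaction energy of -66.9 kcal/mol on the same geometries.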